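`CC(C)/[CH:9]=[S+:1]/[O-:4].CN(C)C(=O)[C:7]#[CH:6]`

Let us start from the ring of five atoms in which the bonds change: C9, S1, O4, C7 and C6. On the board we have `CC(C)/[CH:9]=[S+:1]/[O-:4].CN(C)C(=O)[C:7]#[CH:6]>>CC(C)[C@H:9]1[S:1][O:4][C:7](C(=O)N(C)C)=[CH:6]1`. As drawn, from left to right, this step is a 1,3-dipolar cycloaddition of a sulfine (a thiocarbonyl oxide) to an alkyne. Reading the structures, we see two bonds form, C9-C6 and O4-C7. C9-S1 drops to a single bond. C6-C7 is drawn triple on the left and double on the right. The isopropyl group stays on C9, the dimethylamide group stays on C7, and the new ring holds sulfur and oxygen side by side.

How high is the saddle point that joins these two molecules? And when we say "the barrier", which kind of energy do we mean, and counted from where? We need a convention before any number: energies are given in electronic energy at ωB97M-V/def2-TZVP//B3LYP-D3(BJ)/def2-SVP in the gas phase, unless something else is named, and a barrier is counted from the separated molecules. For this ring, the calculation gives a barrier of 18.3 kcal/mol in electronic energy above the separated molecules at ωB97M-V/def2-TZVP//B3LYP-D3(BJ)/def2-SVP in the gas phase.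

Now we walk on from the bare electronic energy, one kind of energy at a time. With the zero-point term we write a barrier of 19.1 kcal/mol in electronic energy with zero-point energy above the separated molecules at ωB97M-V/def2-TZVP//B3LYP-D3(BJ)/def2-SVP in the gas phase. For the enthalpy, the board carries a barrier of 18.8 kcal/mol in enthalpy above the separated molecules at ωB97M-V/def2-TZVP//B3LYP-D3(BJ)/def2-SVP in the gas phase. The next entry on the board is a barrier of 31.8 kcal/mol in free energy (harmonic, 1 atm) above the separated molecules at ωB97M-V/def2-TZVP//B3LYP-D3(BJ)/def2-SVP in the gas phase.

The treatment of low modes after Grimme places each vibration's entropy between that of a harmonic oscillator and that of a free rotor, the softer the vibration the closer to the rotor, while zero-point energy and enthalpy stay harmonic. With that treatment we write a barrier of 33.0 kcal/mol in free energy (low modes after Grimme, 1 atm) above the separated molecules at ωB97M-V/def2-TZVP//B3LYP-D3(BJ)/def2-SVP in the gas phase. The other standard state gives a barrier of 29.9 kcal/mol in free energy (harmonic, 1 M) above the separated molecules at ωB97M-V/def2-TZVP//B3LYP-D3(BJ)/def2-SVP in the gas phase. Grimme's low modes in that same standard state give a barrier of 31.1 kcal/mol in free energy (low modes after Grimme, 1 M) above the separated molecules at ωB97M-V/def2-TZVP//B3LYP-D3(BJ)/def2-SVP in the gas phase.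

So far, every count has started from the separated molecules. Is there a second place to start? The saddle point then stands at a barrier of 26.7 kcal/mol in electronic energy above the complex of the two partners at ωB97M-V/def2-TZVP//B3LYP-D3(BJ)/def2-SVP in the gas phase. With Grimme's low modes, we write a barrier of 27.3 kcal/mol in free energy (low modes after Grimme, 1 atm) above the complex of the two partners at ωB97M-V/def2-TZVP//B3LYP-D3(BJ)/def2-SVP in the gas phase.

How far apart do the two zeros lie? Counted from the complex of the two partners the barrier in electronic energy at B3LYP-D3(BJ)/def2-SVP in the gas phase is 12.8 kcal/mol higher than counted from the separated molecules. Keep basis-set superposition in mind: with a double-zeta basis, partners that sit close use each other's basis functions, so the complex and the saddle point both come out a few kcal/mol too low relative to the separated molecules.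

Where does the step lead? The ring closes with a -45.6 kcal/mol reaction energy in electronic energy between the minima at the two ends of the path at ωB97M-V/def2-TZVP//B3LYP-D3(BJ)/def2-SVP in the gas phase. We also write down a -54.3 kcal/mol reaction energy in electronic energy between the minima at the two ends of the path at B3LYP-D3(BJ)/def2-SVP in the gas phase.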